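As drawn, the reactant `[H]/N=[C:2]1\[C-:9](C)[CH2:7][NH2+:5]1` is a ring of four atoms: C2, C9, C7 and N5. C2 carries an exocyclic imine nitrogen. C9 carries a methyl group and a formal negative charge. C7 is a methylene group, and N5 is an ammonium nitrogen with two hydrogens and a formal positive charge. The product `[H]/N=[C:2](\[C:9](C)=[CH2:7])[NH2:5]` is an open chain in which both formal charges are gone. One bond of the ring, N5-C7, breaks. In the drawn structures C9-C7 rises to a double bond, and N5 remains attached to C2 as a neutral amino group.

From these structures the forecaster reasoned that the lone pair on C9 would push toward C7 while N5 left as a neutral amine. It reasoned that the carbanion would remain a strong donor, mistakenly taking it to be shared only slightly with C2 when it is substantially delocalised into the imine as an aza-enolate, and that the methyl group would add a little to its push. The protonated nitrogen was thought to be an excellent leaving group. The forecaster argued that opening the small ring and cancelling unshielded charges should give a large driving force. A small climb and a breaking bond stretched only moderately were therefore expected.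

The geometry comes before any energy. The optimised path begins with N5-C7 at 1.52 Å at the reactant end of the path, and the saddle point has N5-C7 at 1.85 Å at the transition state. On that distance, the forecast of 2.00 Å for N5-C7 came out 0.15 Å too long, which counts as a hit. The reacting atoms form a ring of four atoms at the saddle point, which has a single imaginary frequency of 703i cm-1.

How far has the electronic reorganisation gone at this point? For what comes next, the charges are IAO charges and the bond orders are of Wiberg's kind, in the IAO basis, at B3LYP-D3(BJ)/def2-SVP. The breaking bond retains a bond order of 0.61 for N5-C7 at the transition state, and N5-C7 stands at 35% of its change in bond order. The ring's two carbon-carbon bonds show a bond order of 1.27 for C9-C7 and a bond order of 1.28 for C2-C9. The departing nitrogen goes from N5 with a charge of -0.24 e at the reactant end of the path to N5 with a charge of -0.34 e at the transition state. As to the location of the saddle point, this is an early transition state, and along the path the bonds change in one stage.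

The energies need a convention: unless something else is named, an energy here is an electronic energy at ωB97M-V/def2-TZVP on geometries from B3LYP-D3(BJ)/def2-SVP in the gas phase, and a barrier is counted from the minimum at the reactant end of the path. Across the three functionals, the barrier in electronic energy above the minimum at the reactant end of the path in the gas phase, always with the saddle point and the minima on both sides as optimised at B3LYP-D3(BJ)/def2-SVP, comes to 13.0 kcal/mol at B3LYP-D3(BJ)/def2-SVP, 16.3 kcal/mol at M06-2X/def2-TZVP and 15.3 kcal/mol at ωB97M-V/def2-TZVP. The blind forecast of 6.0 kcal/mol for the barrier in electronic energy above the minimum at the reactant end of the path at ωB97M-V/def2-TZVP//B3LYP-D3(BJ)/def2-SVP in the gas phase came out 9.3 kcal/mol too low. The ring opening ends with a reaction energy of -52.9 kcal/mol in electronic energy between the minima at the two ends of the path at ωB97M-V/def2-TZVP//B3LYP-D3(BJ)/def2-SVP in the gas phase.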